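Before any number, what does the drawing itself settle? Two six-membered rings stand side by side, `COC(=O)[C:9]1=[CH:6][CH:7]=[CH:5][CH2:1][S:2]1` and `O=C([C:9]1=[CH:6][CH:7]=[CH:5][CH2:1][S:2]1)C(F)(F)F`, each holding one sulfur atom and one methylene carbon. They differ in one group: methoxycarbonyl in one member, trifluoroacetyl in the other. In both, that group sits on C9, the ring carbon bonded to S2, and S2 is bonded in turn to the methylene carbon C1. The reaction is drawn for the methoxycarbonyl member as `COC(=O)[C:9]1=[CH:6][CH:7]=[CH:5][CH2:1][S:2]1>>COC(=O)[C:9](/[CH:6]=[CH:7]\[CH:5]=[CH2:1])=[S:2]`, and for the trifluoroacetyl member as `O=C(C(F)(F)F)[C:9]1=[CH:6][CH:7]=[CH:5][CH2:1][S:2]1>>O=C(C(F)(F)F)[C:9](/[CH:6]=[CH:7]\[CH:5]=[CH2:1])=[S:2]`.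

The one bond drawn as breaking is S2-C1, and no bond is drawn as forming. S2-C9, C1-C5 and C7-C6 each rise to a double bond; C5-C7 and C6-C9 each drop to a single bond. The ring opens to a chain, and the varied group stands on the atom bonded to S2, one end of the breaking bond.

What should a group in that position do to the opening? The forecaster reasoned that the group on C9 would conjugate with the double bond there and that the stronger acceptor would stabilise the ring form more. It reasoned that S2 would carry developing negative charge at the transition state and, mistakenly, that S2 would pass it through C9 into the carbonyl, which is in fact cross-conjugated and cannot take that charge by resonance. On that premise, the forecaster judged the ketone beside the trifluoromethyl group a better sink for that charge than the ester carbonyl. It expected the effect at the transition state to outweigh the effect in the reactant. The trifluoroacetyl member should then have the lower barrier, and the two effects should partly cancel in the gap.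

What follows is electronic energy at ωB97M-V/def2-TZVP on geometries from B3LYP-D3(BJ)/def2-SVP in the gas phase, with each barrier counted from the reactant at its lowest located minimum, wherever nothing else is named. The blind forecast that the trifluoroacetyl member would have the lower barrier holds: the barrier in electronic energy above the reactant at its lowest located minimum at ωB97M-V/def2-TZVP//B3LYP-D3(BJ)/def2-SVP in the gas phase for the methoxycarbonyl member, 35.8 kcal/mol, is higher than that for the trifluoroacetyl member, 34.6 kcal/mol. On the width of the gap, the blind forecast of 1.5 kcal/mol for the gap by which the trifluoroacetyl member would lie below the other, both barriers taken in electronic energy above the reactant at its lowest located minimum at ωB97M-V/def2-TZVP//B3LYP-D3(BJ)/def2-SVP in the gas phase, came out 0.3 kcal/mol too large, which counts as a hit. How wide is the difference between the members, then? The barrier in electronic energy above the reactant at its lowest located minimum at ωB97M-V/def2-TZVP//B3LYP-D3(BJ)/def2-SVP in the gas phase of the trifluoroacetyl member lies 1.2 kcal/mol below that of the methoxycarbonyl member.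

A barrier alone says nothing about the saddle point behind it, and the two transition states still have to be inspected. The bond to ask about is S2-C1, with the varied group one atom away from S2. How far has that bond come in each member? By bond order is meant the Wiberg bond order in the IAO basis, at B3LYP-D3(BJ)/def2-SVP. The share of its change in bond order that S2-C1 has made at the transition state of the methoxycarbonyl member, 77%, and that at the transition state of the trifluoroacetyl member, 76%, are about the same. Where does that put each saddle point on the path? The transition state is late in both members.

And where does each step end, once the chain is open? The reaction energy in electronic energy between the reactant and the product, each at its lowest located minimum at ωB97M-V/def2-TZVP//B3LYP-D3(BJ)/def2-SVP in the gas phase for the methoxycarbonyl member, 25.3 kcal/mol, and that for the trifluoroacetyl member, 25.6 kcal/mol, are about the same.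

One check remains: what do the barriers look like at the level that supplied the geometries? The barrier in electronic energy above the reactant at its lowest located minimum at B3LYP-D3(BJ)/def2-SVP in the gas phase for the methoxycarbonyl member, 28.5 kcal/mol, and that for the trifluoroacetyl member, 27.7 kcal/mol, are about the same.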